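Which bonds have to be made and which broken when these two molecules react as drawn here: `CC(=O)[C:3]#[N+:5][N-:4]C.COC(=O)[C:2]#[N:9]>>COC(=O)[c:2]1[n:4](C)[n:5][c:3](C(C)=O)[n:9]1`?

The step drawn here, read from left to right, is a 1,3-dipolar cycloaddition of a nitrile imine to a cyano group.

Two bonds form, C3-N9 and N4-C2, and each joins an atom of one molecule to an atom of the other. No pair of bonded atoms comes apart in this step. On the left stand two molecules. The first, `C[N-:4][N+:5]#[C:3]C(C)=O`, is the nitrile imine: C3 is joined to N5 by a triple bond, N5 carries a formal positive charge, and N4 carries a formal negative charge. The second, `COC(=O)[C:2]#[N:9]`, holds its cyano group as the triple bond between C2 and N9. On the right stands one molecule, `COC(=O)[c:2]1[n:9][c:3](C(C)=O)[n:5][n:4]1C`. Its ring has five atoms, three of them nitrogen and two of them carbon, and the molecule carries no formal charges. In a Kekulé drawing of that ring, C3-N5 and N9-C2 are double bonds, each drawn triple on the left. At the reacting atoms, C3 bears an acetyl group, N4 a methyl group and C2 a methyl ester group, while N5 and N9 bear no substituent.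

Each reaction energy is the difference between the separate, relaxed molecules of the two sides: what the product side has, less what the reactant side has; the geometries, the harmonic frequencies and the energies all come from one level, B3LYP-D3(BJ)/def2-SVP in the gas phase; throughout this class two molecules become one; each species counts as an ideal gas at 1 atm, 298.15 K. For this step the calculation gives a reaction energy of -89.9 kcal/mol in electronic energy and of -69.6 kcal/mol in free energy: its correction is +20.3 kcal/mol. By itself the entropy term is +16.5 kcal/mol: of two molecules' translation and rotation only one molecule's is left in the product; beside the entropy term stands +3.8 kcal/mol of zero-point energy and thermal enthalpy. Class aside, over 22,021 computed steps in which two molecules become one, none larger than 28 non-hydrogen atoms, the median of the corrections is +18.1 kcal/mol and four in five fall between +16.1 kcal/mol and +19.7 kcal/mol; without a class to go by, the estimate is the electronic reaction energy plus 18.1 kcal/mol, give or take 2.0 kcal/mol. That margin comes from the classes counted, most of them cycloadditions, and does not hold for every class: many steps that join two molecules add only about 15 kcal/mol. In this class by itself 63 steps are counted: a median correction of +19.5 kcal/mol, with four in five from +18.5 kcal/mol to +20.3 kcal/mol; this step's own correction lies at the upper end of that range. On a further step of the class the estimate of the reaction energy in free energy is its electronic reaction energy plus 19.5 kcal/mol, give or take 1.0 kcal/mol (how far that range reaches from its median); such a margin covers the correction alone and says nothing of how accurate either reaction energy is. On this step the coarser rule gives -71.8 kcal/mol against -69.6 kcal/mol computed: 2.2 kcal/mol apart, outside the coarser rule's margin of 2.0 kcal/mol. By the class's rule the estimate is -89.9 kcal/mol plus 19.5 kcal/mol, or -70.4 kcal/mol: a gap of 0.8 kcal/mol to the computed -69.6 kcal/mol, inside that rule's margin of 1.0 kcal/mol; here the class's rule comes nearer.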